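`CC(C)(C)[N+:7]([B-:5](Cl)(Cl)[CH2:4][CH:8]=[CH2:6])=[CH2:1]>>CC(C)(C)[N:7]([B:5](Cl)Cl)[CH2:1][CH2:6][CH:8]=[CH2:4]`

`CCC[N+:7]([B-:5](Cl)(Cl)[CH2:4][CH:8]=[CH2:6])=[CH2:1]>>CCC[N:7]([B:5](Cl)Cl)[CH2:1][CH2:6][CH:8]=[CH2:4]`

The two reactions drawn here belong to one class: read from left to right, each is a transfer of the allyl group from boron to the imine carbon within the adduct of an allylborane with an imine, over a ring of six, giving an aminoborane.

In the tert-butyl member and the propyl member alike, the reactant has the same core. N7 is joined by a double bond to the methylene carbon C1 and by a single bond to B5. B5 bears two chlorine atoms and the allyl group, attached through C4; within the allyl group, C4 is singly bonded to C8, and C8 is doubly bonded to the terminal carbon C6. N7 carries a formal positive charge and B5 a formal negative charge. In both reactions, C6-C1 forms and C4-B5 breaks in the same step. C8-C4 rises to a double bond, while C6-C8 and N7-C1 each drop to a single bond. The atoms C1, N7, B5, C4, C8 and C6 make up the ring of six. The one group that differs stands on N7: tert-butyl in the tert-butyl member, propyl in the propyl member. N7 belongs to the ring and neither gains nor loses a bonded partner; it lies next to C1, which gains a bond, and next to B5, which loses one. Each product is a neutral aminoborane: N7 bears its group, a boron atom with two chlorine atoms, and a four-carbon chain running through C1, C6 and C8 to C4, with a terminal double bond.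

Two barriers that lie 1.0 kcal/mol or less apart count as too close to call; no structure is optimised anew for either level: the geometries are those of B3LYP-D3(BJ)/def2-SVP; the barriers are given in electronic energy, in the gas phase; either member's barrier starts from the reactant at its lowest located minimum.

The tert-butyl member comes to a barrier of 10.0 kcal/mol at M06-2X/def2-TZVP, the propyl member to one of 8.6 kcal/mol; between the two lies a gap of 1.4 kcal/mol, the propyl member being the lower.

At ωB97M-V/def2-TZVP, the tert-butyl member has a barrier of 10.5 kcal/mol and the propyl member one of 9.2 kcal/mol: the two lie 1.3 kcal/mol apart, and the propyl member has the lower barrier.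

The tert-butyl member's barrier moves by +0.5 kcal/mol from M06-2X/def2-TZVP to ωB97M-V/def2-TZVP, the propyl member's by +0.6 kcal/mol; with its sign, as the propyl member's barrier less the tert-butyl member's, the gap reads -1.4 kcal/mol and then -1.3 kcal/mol: a move of 0.1 kcal/mol.

Among 182 counted pairs that 134 reactions of the class form, the same change of level moves a barrier by 0.9 kcal/mol in the median and a pair's gap by 0.2 kcal/mol, sizes without sign; eight of ten gaps move by 0.4 kcal/mol or less; 130 of the pairs have a gap that is called at M06-2X/def2-TZVP: at ωB97M-V/def2-TZVP the order is kept in 127 of these, turned round in none and too close to call in 3; this pair is among those counted.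

Where a further pair of the class comes in, the gap at M06-2X/def2-TZVP stands for the gap at ωB97M-V/def2-TZVP, give or take 0.4 kcal/mol in eight cases of ten; a barrier by itself moves by 0.9 kcal/mol in the median, at least twice as far as a gap (0.2 kcal/mol); these numbers are on the change of level alone, not on how true either level is.

This pair's own move of the gap, 0.1 kcal/mol, lies within the 0.4 kcal/mol that covers eight cases of ten; and the order stands: the lower barrier is the propyl member's at M06-2X/def2-TZVP and at ωB97M-V/def2-TZVP.

How often such an estimate holds was counted on some computed cases of the class; for further cases it may hold less often.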